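`CCC(=O)[C:8]1=[CH:6][O:4][C:5]1(C)C>>CCC(=O)[C:8]([CH:6]=[O:4])=[C:5](C)C` is the propanoyl member, and `CCOC(=O)[C:8]1=[CH:6][O:4][C:5]1(C)C>>CCOC(=O)[C:8]([CH:6]=[O:4])=[C:5](C)C` is the ethoxycarbonyl member. The two reactions shown share their class: either one, taken from left to right as drawn, is a four-electron ring opening of a 2H-oxete.

Same in both: the left-hand side holds a four-membered ring with one oxygen in it. The ring bonds are O4-C5, O4-C6, C6-C8 and C8-C5, with C6-C8 drawn double. C5 carries two methyl groups and C6 carries one hydrogen. The right-hand side is an open chain, and the same bond changes open it in both members. O4-C5 breaks, so the ring is gone and O4 keeps a bond to C6 alone. O4-C6 rises to a double bond, which makes C6 an aldehyde carbon attached to C8. C8-C5 rises to a double bond, and C6-C8 drops to a single bond. The one changed group is the one on C8: a propanoyl group in the propanoyl member, an ethoxycarbonyl group in the ethoxycarbonyl member. Its carbonyl carbon holds an ethyl group directly in the propanoyl member, and an ethyl group through an oxygen in the ethoxycarbonyl member. On both sides of each reaction, that carbonyl carbon is bonded straight to C8, and C8 is itself an atom whose bonds change.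

Lower means further towards the negative; at 1.0 kcal/mol or less apart, two reaction energies are too close to call; the level B3LYP-D3(BJ)/def2-SVP and the gas phase are common to the four reaction energies; reactants and products keep the structures optimised at B3LYP-D3(BJ)/def2-SVP, where their harmonic frequencies are computed as well; a reaction energy is, for both members, the difference between the reactant and the product, each at its lowest located minimum, left-hand side subtracted from right-hand side; each free energy is that of ideal gases at 1 atm and 298.15 K. Taken in electronic energy, the reaction energy is -16.0 kcal/mol in the propanoyl member's case and -18.7 kcal/mol in the ethoxycarbonyl member's; the ethoxycarbonyl member's reaction energy is the lower of the two, by 2.7 kcal/mol. The reaction energies in free energy are -17.7 kcal/mol (the propanoyl member) and -20.4 kcal/mol (the ethoxycarbonyl member): a difference of 2.7 kcal/mol, and the ethoxycarbonyl member lies lower. The ethoxycarbonyl member's reaction energy less the propanoyl member's equals the energy of an exchange on paper, in which the ethoxycarbonyl member's reaction runs forwards and the propanoyl member's backwards. The propanoyl member's reaction energy shifts by -1.7 kcal/mol between electronic energy and free energy; the ethoxycarbonyl member's shifts by -1.7 kcal/mol; the difference is -2.7 kcal/mol both times: unchanged to the tenth. From 264 reactions of this class 368 pairs were formed and counted: this change of the kind of energy shifts a reaction energy by 1.4 kcal/mol and the difference within a pair by 0.4 kcal/mol, median sizes; in eight pairs out of ten the difference changes by at most 0.7 kcal/mol; 303 pairs can be ranked in electronic energy, and in free energy the ranking is unchanged in 290, reversed in none and lost, as too close, in 13; that count includes this pair. Given a further pair from this class, the difference in free energy can be put equal to the one in electronic energy, a rule that is off by 0.7 kcal/mol or less eight times out of ten; the ranking is kept in 290 of 303 ranked pairs; single reaction energies are shifted at least twice as much, 1.4 kcal/mol against 0.4 kcal/mol in the median; whether the harmonic treatment is right in itself, these counts do not say. In this pair the difference is the same to the tenth at both settings, within the rule's 0.7 kcal/mol; the ranking is the same both times: the ethoxycarbonyl member lies lower in electronic energy and in free energy.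

How often such an estimate holds was counted on some computed cases of the class; for further cases it may hold less often.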